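Which bonds have to be made and broken in `N#C[c:6]1[cH:5][cH:9][c:1]([O:10][CH2:4][CH:13]=[CH2:2])[cH:3][cH:8]1>>N#C[C:6]1=[CH:5][C@@H:9]([CH2:2][CH:13]=[CH2:4])[C:1](=[O:10])[CH:3]=[CH:8]1`? C9-C2 forms and O10-C4 breaks: you gain one carbon-carbon bond and lose one carbon-oxygen bond.

As drawn, from left to right, this step is a Claisen-type [3,3]-sigmatropic rearrangement of an allyl vinyl or allyl aryl ether, sulfide or amine.

What are the two molecules? On the left you have an allyl aryl ether: a benzene ring with the cyano group on C6 and, three bonds round the ring from C6, the oxygen O10 on C1. O10 carries the allyl chain C4, C13, C2. On the right you have a cyclohexadienone: O10 is now a ketone oxygen on C1, and the allyl chain is bound to the ring carbon C9 through C2. Notice which end of the chain is attached. C4, which held the oxygen, is now the free methylene end, and C2, the free methylene end on the left, is now tied to the ring.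

Which other bonds change? In the chain, C4-C13 rises to a double bond and C13-C2 drops to a single bond. At the oxygen, C1-O10 rises to a double bond. In the ring, C9-C1 drops to a single bond and C9-C5 drops to a single bond, while C5-C6 rises to a double bond and C8-C3 rises to a double bond. So the benzene ring of the reactant is gone, and the ring of the product holds C9 with four single bonds.

What do the reacting atoms carry? C9 has one hydrogen on the left and keeps it on the right, beside the new chain, so C9 is a stereocentre as drawn. C5 and C3, the ring carbons next to C9 and C1, each carry one hydrogen. In the chain, C4 and C2 each carry two hydrogens and C13 carries one, so the allyl unit has no substituent at all. The cyano group stays on C6 on both sides, two bonds from C9 by way of C5.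

And the shape at the saddle point? O10, C4, C13, C2, C9 and C1 form a ring of six in a chair, and C9-C5, C5-C6 and C8-C3 lie outside that ring.

How far a bond has come means the share that it has made of its change in Wiberg bond order between the path's two ends; energies are electronic, at B3LYP-D3(BJ)/def2-SVP, in the gas phase, counted from the minimum at the reactant end of the path. 34.9 kcal/mol up to the saddle point, +15.0 kcal/mol from end to end of the path. The saddle point in numbers: C9-C2 2.22 Å (bond order 0.36) and O10-C4 2.17 Å (bond order 0.26). At the saddle point the two forming and breaking bonds have come 55% of their way on the mean; its class, 2,117 steps computed alike, has a median of 44%, with eight of ten from 37% to 54%: this step lies at the upper edge of that span, within a point of its end. Cut in two at their median reaction energy, -16.3 kcal/mol, these steps part so: the more downhill half has its saddle points at a median of 41%, the other half at 46%: in this class the bonds have come less far at the saddle points of the more downhill steps; this step is of the less downhill half. Three classes, computed alike and ordered by their median reaction energies, each with that median and, behind it, the median of how far the bonds have come at its saddle points: a 1,3-dipolar cycloaddition of a nitrone to an alkyne, 223 steps: -43.3 kcal/mol, 31%; this step's class, 2,117 steps: -16.3 kcal/mol, 44%; a Cope rearrangement, 509 steps: -2.0 kcal/mol, 49%. Eight of ten or more of the steps of this step's class keep within 10 points of its median; allow for as much on a next step of the class; less far the more downhill that next step is.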